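In `N[C@H:1]1[CH2:5][O:2][C@H:7]1O>>N/[CH:1]=[CH:7]\O.[O:2]=[CH2:5]` the bonds C1-C5 and C7-O2 have to break, while C7-C1 and C5-O2 each rise to a double bond. In this step, as in every member of its class, a carbon-carbon bond breaks, a carbon-oxygen bond breaks, a carbon-carbon single bond becomes a double bond and a carbon-oxygen single bond becomes a double bond; the members are steps that start from one molecule, all from two public data sets and recomputed here. Of a structure only the changing bonds, and which of them have an atom in common, decide on membership; 9 non-hydrogen atoms is the largest member's size.

What is the starting molecule? It is `N[C@H:1]1[CH2:5][O:2][C@H:7]1O`, a saturated four-membered ring of three carbons and one oxygen. C1 and C7 are neighbours in the ring, C5 is the methylene between C1 and O2, and O2 is the ring oxygen, joined to C5 and C7.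

What sits on the ring atoms? C1 bears an amino group and one hydrogen. C7 bears a hydroxyl group and one hydrogen, and it carries two oxygens, O2 in the ring and the hydroxyl oxygen outside it. C1 and C7 are both stereocentres, each drawn with a defined configuration.

Where do the breaking bonds lie? C1-C5 and C7-O2 are opposite edges of the ring and share no atom.

What comes out? Two molecules do. `N/[CH:1]=[CH:7]\O` is new by its double bond between C1 and C7, with the amino group on C1 and the hydroxyl group on C7 drawn on the same side of it. `[CH2:5]=[O:2]` is formaldehyde, with C5 as its carbonyl carbon and O2 as its carbonyl oxygen.

What shape do the reacting atoms take on the way? At the saddle point they form a ring of four atoms.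

Barriers from the minimum at the reactant end of the path, in electronic energy, in the gas phase, on geometries optimised at B3LYP-D3(BJ)/def2-SVP.

Between B3LYP/def2-SVP and B3LYP-D3(BJ)/def2-SVP this step's barrier moves by -0.4 kcal/mol: from 61.1 kcal/mol to 60.7 kcal/mol. Over 99 steps of the class, computed alike, that change has a median of -0.5 kcal/mol; its middle eight tenths run from -0.8 kcal/mol to -0.2 kcal/mol: this step lies inside that span. The barrier at B3LYP-D3(BJ)/def2-SVP of a next step computed alike is estimated by its barrier at B3LYP/def2-SVP with the class's median added, give or take 0.3 kcal/mol: the sum lay that near in eight of ten or more of the steps counted. This step's own barriers, 61.1 kcal/mol at B3LYP/def2-SVP and 60.7 kcal/mol at B3LYP-D3(BJ)/def2-SVP, differ by 0.4 kcal/mol; adding the median gives 60.6 kcal/mol and leaves 0.1 kcal/mol: within the allowance. This step is itself among the 99 steps counted.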